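A: `[Rh+2:5]<-1<-2<-3<-4([O:4]C(=[O:2])C)(<-[n:6]5c(cnc6c5ncc(c6)-c5ccc6c(cc[nH]6)c5)-c5ccc(C)c[cH:3]5)<-[cH]5[cH]4[cH-]3[cH]1[cH]52>>[Rh+2:5]<-1<-2<-3<-4<-5([c:3]6cc(ccc6-c6cnc7cc(-c8ccc9[nH]ccc9c8)cnc7[n:6]56)C)(<-[O:4]=C(C)[OH:2])<-[cH]5[cH]1[cH-]2[cH]4[cH]53` Start at the far end: an indole, joined through its benzene ring to a pyridine ring fused to a pyrazine ring.

B: N6 of that pyrazine ring sits on Rh5. The carbon beside N6 carries a tolyl ring, with its methyl group opposite the point of attachment, and the ortho carbon C3 of that ring holds H3.

A: What else is on the metal?

B: In the starting complex Rh5 holds cyclopentadienyl and acetate. At the start C3 touches Rh5, although the drawing gives no bond. The system holds a single positive charge in all, and the counterion was left out.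

A: And what happens?

B: What happens here is a metalation of an aromatic carbon by rhodium, with the proton passed to a bound carboxylate. As drawn, Rh5-C3 and H3-O2 form, and C3-H3 breaks. This is one step of the cycle, from a complex treated as formed. Opening the carboxylate chelate comes before this step and is not in the barrier.

A: What supplies the numbers?

B: The neural network potential OrbMol v2 produced the structures and energies.

A: The forecaster saw the structures, the kind of step and a remark on the starting form, and no number. It judged the start pre-organised, with much of the cost of bringing the carbon-hydrogen bond to the metal already paid. It reasoned that the bare ring left the metal electrophilic and uncrowded, that O2 of the acetate was a good internal base while O4 stayed on the metal, and that the deprotonation would run through a concerted cyclic saddle with little strain. It set aside the methyl group and the remote indole part as minor influences, and it called the barrier modest. It weighed the new rhodium-aryl bond and the acetic acid held through its carbonyl oxygen against the lost carbon-hydrogen bond, and it predicted a step slightly downhill. At the saddle it placed H3 roughly midway between C3 and O2, with C3-H3 clearly stretched and the metal-carbon bond nearly formed.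

B: What did the calculation find for the bonds?

A: Rh5-C3 passes from 2.53 Å in the reactant form to 2.21 Å in the transition state and to 2.03 Å in the product form. C3-H3 runs from 1.09 Å in the reactant form to 1.27 Å at the saddle point. H3-O2 is 1.41 Å in the transition state and 0.98 Å in the product form. The angle C3-H3-O2 is 161° in the transition structure. At the transition state Rh5-O4 reads 2.07 Å; it is 2.02 Å in the reactant form and 2.14 Å in the product form. Rh5-N6 is 2.09 Å in the reactant form, 2.08 Å at the saddle point and 2.08 Å in the product form. At the transition state the angle N6-Rh5-C3 is 78°, in the product form 79°. The angle O4-Rh5-C3 is 102° in the transition state. The guess for Rh5-C3 in the transition state, 2.19 Å, turned out 0.02 Å too short. On C3-H3 at the saddle point the forecaster named 1.35 Å, which is 0.08 Å too long.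

B: And the energies?

A: OrbMol v2 imitates ωB97M-V/def2-TZVPD, and a small network trained at this level on similar steps corrected the electronic energies. Zero-point energy is left out of the electronic energies, while a hydrogen moves in this step. Gas-phase electronic energy is meant, counted from the first minimum. This step has a barrier of 4.5 kcal/mol. The barrier comes from one initial conformer. For the barrier the guess stood at 11.0 kcal/mol, 6.5 kcal/mol too high. The step ends 16.3 kcal/mol below its start. The forecast of -3.0 kcal/mol for the end minus the start came out 13.3 kcal/mol too high.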